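What does the step `N#Cc1ccc([C@@H:2]2[CH:4]=[CH:3][CH2:1][C:8](=O)[O:9]2)cc1>>N#Cc1ccc(/[CH:2]=[CH:4]\[CH:3]=[CH2:1])cc1.O=[C:8]=[O:9]` do to the bonds of the ring, and how high is its barrier?

C2 carries one hydrogen, a phenyl ring with a cyano group para to C2, and the ring oxygen O9, and it is the one stereocentre of the reactant `N#Cc1ccc([C@@H:2]2[CH:4]=[CH:3][CH2:1][C:8](=O)[O:9]2)cc1`. Next to C2 stands C4, joined by a double bond to C3. C3 is joined to the methylene carbon C1, and C1 to C8, the carbonyl carbon of the ester group. O9 links C8 back to C2, so the ring has six members: five carbons and one oxygen. The aryl group thus stands on the carbon that bears the ester oxygen, and that same carbon is next to the alkene.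

The products as drawn are the diene `[CH2:1]=[CH:3]/[CH:4]=[CH:2]\c1ccc(C#N)cc1` and carbon dioxide `O=[C:8]=[O:9]`. Setting the two sides against each other gives the bond changes. C1-C8 breaks and C2-O9 breaks, so C8 leaves the ring with both of its oxygens. The four carbons left behind form the chain C2, C4, C3, C1. C1-C3 rises to a double bond, C4-C2 rises to a double bond, and C3-C4 drops to a single bond. O9-C8 rises to a double bond in the carbon dioxide. Each of the six ring bonds thus changes in the same step. The alkene of the reactant becomes the middle single bond of the diene, C1 becomes its methylene end, and the aryl group stands on its other end. The new double bond at C2 is drawn with the aryl group and the vinyl group on the same side, and the stereocentre at C2 is gone. How high is the saddle point of this change?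

No structure was relaxed in a solvent: each number there rests on single points at the gas-phase geometries and is set against the gas phase; energies are electronic, at B3LYP-D3(BJ)/def2-SVP, the barrier counted from the minimum at the reactant end of the path; 0.5 kcal/mol or less counts as about the same. The calculation gives a barrier of 38.1 kcal/mol in the gas phase. In acetonitrile the conductor-like model lowers the barrier by 2.2 kcal/mol and SMD lowers it by 1.6 kcal/mol. In toluene the conductor-like model lowers the barrier by 1.1 kcal/mol and SMD lowers it by 0.5 kcal/mol: the second counts as about the same as in the gas phase. Of the two solvents in the conductor-like model, acetonitrile gives the lower barrier, by 1.1 kcal/mol. By charge is meant the IAO charge. The labelled atoms are the methylene carbon C1, the aryl-bearing carbon C2, the alkene carbons C3 and C4, the carbonyl carbon C8 and the ring oxygen O9; at them C1-C8 and C2-O9 break, C1-C3, C4-C2 and O9-C8 rise to double bonds, and C3-C4 drops to a single bond. At the transition state the labelled atoms bear about as much charge, signs aside, as at the reactant end of the path. Take 100 steps computed alike whose labelled atoms bear about as much charge, signs aside, at the transition state: acetonitrile in the conductor-like model lowers the barrier in 51 of them, leaves it about the same in 33 and raises it in 16; this step is among the 51 with the lower barrier; in SMD acetonitrile lowers this step's barrier. This step's gas-phase barrier is better taken from ωB97M-V/def2-TZVP, which on the same geometries gives 46.1 kcal/mol.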